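Read as drawn, `C1CCC([C:5]([O:1][CH2:8][C:4]#[CH:2])=[CH2:7])C1>>C1CCC([C:5](=[O:1])[CH2:7][CH:2]=[C:4]=[CH2:8])C1` has a cyclopentyl ring on C5, the carbon that carries the oxygen O1 and the double bond to C7. The step drawn here, read from left to right, is a propargyl Claisen-type [3,3]-sigmatropic rearrangement to an allene.

The reactant is an ether with two different carbons on O1. On one side stands C5, an alkene carbon whose partner C7 is a terminal methylene with two hydrogens and no other substituent. On the other side stands C8, a methylene carbon with two hydrogens that links O1 to the alkyne carbon C4. C4 is triply bonded to C2, and C2 ends the chain with a single hydrogen. The cyclopentyl ring, five carbons as drawn, is attached to C5 through one ring carbon, and none of its bonds changes. Of the atoms that react, C5 alone carries a carbon substituent that stays outside the changing bonds.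

One bond forms and one breaks. C7-C2 is the new carbon-carbon bond, and it joins the alkene end of the chain to the alkyne end. O1-C8 breaks, which separates the propargyl carbons from the oxygen. C5-O1 rises to a double bond and C8-C4 rises to a double bond, while C7-C5 drops to a single bond and C4-C2 drops to a double bond. At the saddle point the reacting atoms form a ring of six atoms. The product is a ketone: C5 now bears the cyclopentyl ring, a carbonyl oxygen and the methylene C7, and C7 is bonded to the allene unit through C2, with C8 as its terminal methylene.

Geometries from B3LYP-D3(BJ)/def2-SVP; on them electronic energies in the gas phase, barriers from the reactant at its lowest located minimum. -1.1 kcal/mol: by so much this step's barrier moves from M06-2X/def2-TZVP, 32.0 kcal/mol, to ωB97M-V/def2-TZVP, 30.9 kcal/mol. That move has a median of -1.3 kcal/mol in its class (177 steps computed alike) and runs from -1.8 kcal/mol to -0.9 kcal/mol in eight of ten: this step lies inside that span. A next step of this class computed alike: its barrier at M06-2X/def2-TZVP plus the class's median, give or take 0.5 kcal/mol, is what to expect at ωB97M-V/def2-TZVP: it held in eight of ten or more of these steps. This step's own sum, 30.7 kcal/mol, misses its barrier at ωB97M-V/def2-TZVP by 0.2 kcal/mol: within the allowance; without the median added the miss is 1.1 kcal/mol; this step is itself among the 177 steps counted.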